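In `C/[C:6]([CH3:5])=[C:7](\C)[CH-:2][N+:8]#[C:3]c1cccc(F)c1`, C6 carries two methyl groups, and one of them is C5, which holds H5. C6 is double-bonded to C7. C7 carries a third methyl group and C2, the carbon with the negative charge. C2 is joined to the positively charged N8, N8 is triple-bonded to C3, and C3 carries a benzene ring with one fluorine.

The reaction as drawn is `C/[C:6]([CH3:5])=[C:7](\C)[CH-:2][N+:8]#[C:3]c1cccc(F)c1>>C[C:6](=[CH2:5])/[C:7](C)=[CH:2]\[N:8]=[CH:3]\c1cccc(F)c1`. The H5-C5 bond breaks and the H5-C3 bond forms. C5-C6 rises to a double bond, C7-C2 rises to a double bond, N8-C3 drops to a double bond, and C6-C7 drops to a single bond. As drawn, from left to right, this step is a [1,6] shift of hydrogen from a methyl group, cis to the dipole on the far carbon of the vinyl group, to the nitrile carbon of a C-vinyl nitrile ylide, giving a 2-azatriene.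

How high is the barrier to this move of H5? And what becomes of that number when the kind of energy or the starting point of the count changes?

For the energies here, unless something else is named, barriers are counted from the reactant at its lowest located minimum and given in electronic energy, in the gas phase, at ωB97M-V/def2-TZVP//B3LYP-D3(BJ)/def2-SVP. The passage of H5 from C5 to C3 faces a barrier of 14.5 kcal/mol at ωB97M-V/def2-TZVP//B3LYP-D3(BJ)/def2-SVP in the gas phase, in electronic energy, above the reactant at its lowest located minimum.

What happens to this figure as the kind of energy changes? Zero-point energy is the first term to enter. The climb comes out as a barrier of 12.2 kcal/mol at ωB97M-V/def2-TZVP//B3LYP-D3(BJ)/def2-SVP in the gas phase, in electronic energy with zero-point energy, above the reactant at its lowest located minimum.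

Enthalpy is the next kind. Here the saddle point stands at a barrier of 11.3 kcal/mol at ωB97M-V/def2-TZVP//B3LYP-D3(BJ)/def2-SVP in the gas phase, in enthalpy, above the reactant at its lowest located minimum. The same comparison can be made at the level of the geometry: the barrier, counted from the reactant at its lowest located minimum, falls by 3.2 kcal/mol when enthalpy takes the place of electronic energy at B3LYP-D3(BJ)/def2-SVP in the gas phase.

Free energy follows, first with all modes treated harmonically. The calculation places the step at a barrier of 14.6 kcal/mol at ωB97M-V/def2-TZVP//B3LYP-D3(BJ)/def2-SVP in the gas phase, in free energy (harmonic, 1 atm), above the reactant at its lowest located minimum. With the low modes handled after Grimme, the climb comes out as a barrier of 13.6 kcal/mol at ωB97M-V/def2-TZVP//B3LYP-D3(BJ)/def2-SVP in the gas phase, in free energy (low modes after Grimme, 1 atm), above the reactant at its lowest located minimum.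

One choice remains within free energy. The standard state of a free energy for dissolved species is the reference concentration at which each species is taken when that free energy is quoted. On the molar standard, the harmonic treatment yields a barrier of 14.6 kcal/mol at ωB97M-V/def2-TZVP//B3LYP-D3(BJ)/def2-SVP in the gas phase, in free energy (harmonic, 1 M), above the reactant at its lowest located minimum. The treatment of low modes after Grimme yields a barrier of 13.6 kcal/mol at ωB97M-V/def2-TZVP//B3LYP-D3(BJ)/def2-SVP in the gas phase, in free energy (low modes after Grimme, 1 M), above the reactant at its lowest located minimum.

From where is the climb counted? Each figure so far starts at the reactant's lowest minimum. The path has a minimum of its own at its reactant end. The step also has a barrier of 13.1 kcal/mol at ωB97M-V/def2-TZVP//B3LYP-D3(BJ)/def2-SVP in the gas phase, in electronic energy, above the minimum at the reactant end of the path.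

Where does the step lead? It ends at the product `C=C(C)/C(C)=C\N=C\c1cccc(F)c1`. The step has a -27.1 kcal/mol reaction energy at ωB97M-V/def2-TZVP//B3LYP-D3(BJ)/def2-SVP in the gas phase, in electronic energy, between the minima at the two ends of the path. The geometry method gives a -22.2 kcal/mol reaction energy at B3LYP-D3(BJ)/def2-SVP in the gas phase, in electronic energy, between the minima at the two ends of the path.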